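`O=C(C(F)(F)F)[C:1]1=[CH:12][CH2:13][CH2:7][CH:2]=[CH:5]1.O=C1OC(=O)[CH:8]=[CH:10]1`

The bonds to make are H13-C10 and H7-C8, and the bonds to break are H13-C13 and C7-H7, all of them in this drawing: `O=C(C(F)(F)F)[C:1]1=[CH:12][CH2:13][CH2:7][CH:2]=[CH:5]1.O=C1OC(=O)[CH:8]=[CH:10]1>>O=C(C(F)(F)F)[c:1]1[cH:12][cH:13][cH:7][cH:2][cH:5]1.O=C1OC(=O)[CH2:8][CH2:10]1`. As drawn, from left to right, this step is a transfer of two hydrogens from a dihydroarene to an alkene, drawn as one step.

The molecule that gives up the hydrogens, `O=C([C:1]1=[CH:12][CH2:13][CH2:7][CH:2]=[CH:5]1)C(F)(F)F`, is a six-membered carbon ring. Going round it, the atoms run C1, C12, C13, C7, C2, C5. Two double bonds stand in the ring, one between C1 and C12 and one between C2 and C5, and these two are joined through the ring bond from C1 to C5. C13 and C7 are neighbouring ring methylene carbons: H13 is one of the two hydrogens on C13, and H7 is one of the two on C7. C1 carries the only substituent, a trifluoroacetyl group, which is a ketone carbonyl bearing a trifluoromethyl group. C12, C2 and C5 each bear one hydrogen.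

The other molecule, `O=C1[CH:10]=[CH:8]C(=O)O1`, is maleic anhydride, a five-membered ring of four carbons and one oxygen. Its double bond lies between C8 and C10, each of which bears one hydrogen and one carbonyl carbon.

H13 passes from C13 to C10, and H7 passes from C7 to C8. C13 and C7 each keep their other hydrogen. C10-C8 drops to a single bond. In the six-membered ring, C13-C7, C13-C12 and C7-C2 gain double-bond character, while C2-C5 and C1-C12 cease to be localised double bonds. New on the product side are a benzene ring with the trifluoroacetyl group on C1, `O=C([c:1]1[cH:12][cH:13][cH:7][cH:2][cH:5]1)C(F)(F)F`, and the saturated anhydride ring of `O=C1[CH2:10][CH2:8]C(=O)O1`, where C8 now bears the former H7 and C10 bears the former H13.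

Barriers from the separated molecules, in electronic energy, in the gas phase, on geometries optimised at B3LYP-D3(BJ)/def2-SVP. From B3LYP-D3(BJ)/def2-SVP to B3LYP-D3(BJ)/def2-TZVP this step's barrier goes from 18.2 kcal/mol to 23.3 kcal/mol: by +5.1 kcal/mol. For that change the class's median is +4.1 kcal/mol over 32 steps computed alike; eight of ten lie between +3.4 kcal/mol and +4.9 kcal/mol; this step lies over the upper end of that span. For a next step of this class computed alike: add the class's median to the barrier at B3LYP-D3(BJ)/def2-SVP and allow for 0.8 kcal/mol: in eight of ten or more of these steps the sum lay that near the barrier at B3LYP-D3(BJ)/def2-TZVP. For this step the sum did not come within the allowance: 22.3 kcal/mol, 1.0 kcal/mol from its barrier at B3LYP-D3(BJ)/def2-TZVP; without the median added the miss is 5.1 kcal/mol; this step is one of the 32 steps counted.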